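`C/[N:9]=[CH:6]/[CH:1]=[C:3](/c1cccc(F)c1)[O:7][C:8](C)=O>>C[N:9](/[CH:6]=[CH:1]\[C:3](c1cccc(F)c1)=[O:7])[C:8](C)=O`

`CC(C)(C)/[C:3](=[CH:1]/[CH:6]=[N:9]/C)[O:7][C:8](C)=O>>CC(C)(C)[C:3](/[CH:1]=[CH:6]\[N:9](C)[C:8](C)=O)=[O:7]`

As drawn, from left to right, either reaction is a 1,5-shift of an acyl group from oxygen to nitrogen.

Both reactions run along the same chain of five atoms: N9, C6, C1, C3 and O7, in that order. N9 carries a methyl group and is joined to C6 by a double bond. C6 and C1 each bear one hydrogen and are joined by a single bond, and C1 is joined to C3 by a double bond. O7 links C3 to C8, the carbonyl carbon of an acetyl group. In both reactions N9-C8 forms and O7-C8 breaks, so the acetyl group passes from O7 to N9. In the same step, C6-C1 and C3-O7 each rise to a double bond, while N9-C6 and C1-C3 each drop to a single bond. The one group that is changed stands on C3. In the 3-fluorophenyl member it is a benzene ring with fluorine meta to the ring carbon bonded to C3; in the tert-butyl member it is a carbon carrying three methyl groups. C3 is in neither the bond that forms nor the bond that breaks, and it is next to O7, the atom that loses C8. Each product is a ketone at C3, with the changed group still on that carbon. C1 and C6 are joined by a double bond, and N9 is an amide nitrogen carrying the methyl and acetyl groups.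

All barriers here come from one level, B3LYP-D3(BJ)/def2-SVP, in the gas phase; no structure is optimised anew for the other kind of energy: geometries and harmonic frequencies are those of B3LYP-D3(BJ)/def2-SVP; the two barriers have the same kind of zero: the reactant at its lowest located minimum; no lower barrier is named where the two lie within 1.0 kcal/mol; the free energies are for 298.15 K, each molecule taken as an ideal gas at 1 atm.

For the 3-fluorophenyl member the barrier in electronic energy is 7.5 kcal/mol, for the tert-butyl member it is 7.4 kcal/mol, a gap of 0.1 kcal/mol: too close to call.

The 3-fluorophenyl member comes to a barrier of 10.0 kcal/mol in free energy, the tert-butyl member to one of 8.7 kcal/mol: the two lie 1.3 kcal/mol apart, and the tert-butyl member has the lower barrier.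

With the change of the kind of energy the 3-fluorophenyl member's barrier moves by +2.5 kcal/mol and the tert-butyl member's by +1.3 kcal/mol: the gap (the tert-butyl member's barrier less the 3-fluorophenyl member's) goes from -0.1 kcal/mol to -1.3 kcal/mol and so moves by 1.2 kcal/mol.

Across 171 counted pairs of 150 reactions in this class, a gap moves by 0.4 kcal/mol in the median where a barrier moves by 2.2 kcal/mol (sizes alone), and by 1.0 kcal/mol or less in eight pairs of ten; among the 103 pairs with a called gap in electronic energy the order is the same in free energy for 92, the other way round for none and too close to call for 11; the count takes in this pair too.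

For a further pair of this class, carry the gap over from electronic energy to free energy unchanged and allow 1.0 kcal/mol, which covers eight cases of ten; the barriers themselves move at least twice as far: 2.2 kcal/mol in the median against 0.4 kcal/mol; none of these numbers says how accurate the harmonic treatment is.

Worked on this pair: a move of 1.2 kcal/mol, beyond the allowance of 1.0 kcal/mol; too close to call in electronic energy, the pair's order is called in free energy: the tert-butyl member has the lower barrier.

How often such an estimate holds was counted on some computed cases of the class; for further cases it may hold less often.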